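Bonds to track in `CS[C:5](=[S:7])[O:8][C@@H:6](C(N)=O)[CH3:9]>>CS[C:5]([SH:7])=[O:8].NC(=O)[CH:6]=[CH2:9]`: H9-S7 forms, H9-C9 breaks and C6-O8 breaks.

As drawn, from left to right, this step is a Chugaev elimination.

The left side is one neutral molecule, the xanthate `CS[C:5](=[S:7])[O:8][C@H:6]([CH3:9])C(N)=O`. Its thiocarbonyl carbon C5 bears a methylthio group and is double-bonded to S7, the sulfur that takes up H9. O8 is the bridge: it has single bonds to C5 and to C6. C6 is a stereocentre carrying the primary amide group and the methyl carbon C9, and H9 is one of the three hydrogens on C9. Along the chain from S7 to C9 lie C5, O8 and C6, and with H9 these atoms make up the ring of six atoms at the transition state.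

The right side is two neutral molecules. One is the dithiocarbonate `CS[C:5](=[O:8])[SH:7]`, where S7 carries the former H9 as a thiol hydrogen. In it O8-C5 rises to a double bond and C5-S7 drops to a single bond. O8 has lost its link to C6 and is now a carbonyl oxygen on C5. The other molecule is acrylamide, `[CH2:9]=[CH:6]C(N)=O`, where C9-C6 rises to a double bond. C9 is now the methylene end of that alkene, and the stereocentre at C6 is gone.

Both reaction energies are differences between the separate, relaxed molecules of the two sides, product side less reactant side; in this class one molecule becomes two; a single level serves throughout, B3LYP-D3(BJ)/def2-SVP in the gas phase, for geometries and harmonic frequencies too.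

In electronic energy the reaction energy is 17.0 kcal/mol, with zero-point energy 12.2 kcal/mol: this step's correction comes to -4.8 kcal/mol.

Every vibration keeps some energy even at absolute zero, its zero-point energy; one molecule ends as two, so some vibrations have turned into free motion, and the product side holds less zero-point energy.

Whatever the class, over 8,144 computed steps in which one molecule becomes two, the largest with 24 non-hydrogen atoms, the corrections centre on a median of -3.8 kcal/mol, with four in five between -5.0 kcal/mol and -2.4 kcal/mol; for a step whose class is not counted, that gives: electronic reaction energy less 3.8 kcal/mol, margin 1.4 kcal/mol.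

In this one class 152 steps are counted: median correction -5.0 kcal/mol, four fifths of them between -5.5 kcal/mol and -4.5 kcal/mol; this step lies inside that range.

With the class known, take 5.0 kcal/mol off a further step's electronic reaction energy to get the one with zero-point energy, with a margin of 0.5 kcal/mol, as far as that range reaches from the median; it is the correction's spread that the margin measures: how accurate the reaction energy is at this level is another matter.

For this step the coarser estimate is 13.2 kcal/mol, the computed value 12.2 kcal/mol: 1.0 kcal/mol away, inside the coarser rule's margin of 1.4 kcal/mol.

With the class known, 17.0 kcal/mol less 5.0 kcal/mol comes to 12.0 kcal/mol, which leaves 0.2 kcal/mol to the computed 12.2 kcal/mol, inside the class's margin of 0.5 kcal/mol; the nearer estimate is the class's.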